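`CC[C@@H:5](CC(=O)OC)[C:1](=O)[CH:2]=[N+:8]=[N-:7]>>CC[C@@H:5](CC(=O)OC)[CH:2]=[C:1]=O.[N:8]#[N:7]`

`CC[C@@H:5](C(F)(F)F)[C:1](=O)[CH:2]=[N+:8]=[N-:7]>>CC[C@@H:5](C(F)(F)F)[CH:2]=[C:1]=O.[N:8]#[N:7]`

Taken from left to right as drawn, each of the two reactions is a Wolff rearrangement.

The (methoxycarbonyl)methyl member and the trifluoromethyl member share the same reacting atoms. In each, the left-hand side is a single molecule in which C5, carrying an ethyl group and a hydrogen, is bonded to the carbonyl carbon C1, and C1 is bonded to C2, the carbon that bears one hydrogen and the chain of N8 and N7. The right-hand side of each holds two molecules: a ketene, in which C2 is bonded to C5 and to C1, and dinitrogen, made up of N8 and N7. The right-hand side has one bond that the left-hand side lacks: C5-C2 forms. Two bonds are gone: C5-C1 breaks and C2-N8 breaks. C1-C2 rises to a double bond, and N8-N7 rises to a triple bond. The one group that is changed stands on C5 on both sides, directly on an atom whose bonds change. In the (methoxycarbonyl)methyl member it is a methylene carbon that carries the methyl ester group; in the trifluoromethyl member it is a carbon with three fluorine atoms.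

Structures are not part of the comparison: reactants and products are those of B3LYP-D3(BJ)/def2-SVP, and so are the harmonic frequencies; what is compared throughout is the reaction energy at B3LYP-D3(BJ)/def2-SVP in the gas phase; lower means more negative or less positive, and a lower member is named only where the two differ by more than 1.0 kcal/mol; a reaction energy is, for both members, the difference between the separate, relaxed molecules of the two sides, left-hand side subtracted from right-hand side; the conditions behind a free energy are an ideal gas at 1 atm for each molecule, and 298.15 K; both reactions split one molecule into two; the entropy gained with the new free motion enters only the free energy, with a minus sign. The reaction energies in electronic energy are -20.9 kcal/mol (the (methoxycarbonyl)methyl member) and -23.2 kcal/mol (the trifluoromethyl member); the difference comes to 2.3 kcal/mol, and the lower value belongs to the trifluoromethyl member. In free energy the (methoxycarbonyl)methyl member shows a reaction energy of -34.1 kcal/mol, the trifluoromethyl member one of -36.2 kcal/mol; the trifluoromethyl member's reaction energy is the lower of the two, by 2.1 kcal/mol. The trifluoromethyl member's reaction energy less the (methoxycarbonyl)methyl member's equals the energy of an exchange on paper, in which the trifluoromethyl member's reaction runs forwards and the (methoxycarbonyl)methyl member's backwards. The shifts from electronic energy to free energy are -13.2 kcal/mol (the (methoxycarbonyl)methyl member) and -13.0 kcal/mol (the trifluoromethyl member); the difference was -2.3 kcal/mol and becomes -2.1 kcal/mol: a change of 0.2 kcal/mol. For 135 counted pairs from 108 reactions of the class, the median shift of a reaction energy is 12.5 kcal/mol in size, the median change of a difference 0.4 kcal/mol; eight in ten differences change by 0.7 kcal/mol or less; a lower member can be named in electronic energy in 63 pairs: in free energy the same member is lower in 48, the other in none, and the call is too close in 15; this pair is one of the pairs counted for the class. Looking ahead to the next pair of this class, take the difference in free energy to be its value in electronic energy: within 0.7 kcal/mol of that value eight times out of ten; in 48 of the 63 ranked pairs the lower member stays the same; for a single reaction energy the median shift is 12.5 kcal/mol: at least twice a difference's 0.4 kcal/mol; what is measured is the change of the kind of energy, not the error of the harmonic treatment. Held against that rule, this pair's difference changes by 0.2 kcal/mol, within the rule's 0.7 kcal/mol; in electronic energy as in free energy, the lower reaction energy belongs to the trifluoromethyl member.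

How often such an estimate holds was counted on some computed cases of the class; for further cases it may hold less often.

On the same geometries the more reliable ωB97M-V/def2-TZVP gives electronic reaction energies of -32.9 kcal/mol for the (methoxycarbonyl)methyl member and -35.0 kcal/mol for the trifluoromethyl member.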